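The forecaster had the two drawn structures, the list of bonds that change, and nothing numerical. The reactant is `[H]/[N:4]=[C:8]1/[CH:7]=[C:3](C)[O:5]1`, a four-membered ring made of O5, C3, C7 and C8. C3 carries a methyl group and is double-bonded to C7 inside the ring. C8 carries an imine nitrogen, N4, outside the ring. The product is `C[C:3](=[O:5])[CH:7]=[C:8]=[NH:4]`, an open chain. Between the two drawings one bond, C8-O5, breaks. C3-O5 rises to a double bond, C3-C7 drops to a single bond, and C7-C8 rises to a double bond. N4 stays double-bonded to C8 in both drawings. What the forecaster could not see was any energy, any distance at the saddle point, or any bond order.

From the structures the forecaster reasoned that the small ring with its double bonds is an uncomfortable arrangement. It reasoned that opening it would give a conjugated chain lying much lower in energy than the ring. The forecaster thought that the methyl group on C3 would help the developing carbonyl a little, and that the nitrogen on C8 would help the developing cumulated carbon. The forecaster argued that the imine should spread out the electrons of the breaking bond, so the barrier should come out lower than for a plain ring of this type. Because the driving force was thought to be large, the forecaster expected an early transition state, with the ring still recognisable and the carbon-oxygen bond stretched only in part.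

The RGD1 data set gives the saddle point and the energies: electronic energies at B3LYP-D3/TZVP in the gas phase, each side as the set optimised it. Ours, on the set's geometries, are the bond orders (Wiberg, IAO basis) and the IAO charges, at B3LYP-D3(BJ)/def2-SVP. The set assigned the saddle point to this reaction with a trained classifier, and it reports no path followed from it at a DFT level. In the set the step runs the other way round, from the side told here as the product; the barrier at the set's level is counted from the set's own energies of the saddle point and of the side told here as the reactant.

The place to look at the saddle point is the breaking bond. The optimised structure has C8-O5 at 1.88 Å at the transition state. On that distance, the forecast of 1.92 Å for C8-O5 was 0.04 Å too long, which counts as a hit. The same contact appears as C8-O5 with a bond order of 0.46. Around the four reacting atoms the calculation finds C3-O5 with a bond order of 1.31 and C3-C7 with a bond order of 1.41. On the other side of the ring stand C7-C8 with a bond order of 1.21 and N4-C8 with a bond order of 2.13. As a share of what the breaking bond has to give up, C8-O5 stands at 52% of its change in bond order. The blind forecast that the transition state would be early does not hold: the transition state is central.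

Now the energies. Comparing ring and open chain, the computed result is a reaction energy that comes to -21.4 kcal/mol. Closing the chain again to the ring means a reverse barrier of 25.4 kcal/mol above the product. For the opening itself the set's energies yield a barrier above the reactant that comes to 3.9 kcal/mol. Set against that number, the blind forecast of 20.0 kcal/mol for the barrier was 16.1 kcal/mol too high.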